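`Cl[C:6]#[N+:7][N-:5]c1ccccc1.C[C:4]#[C:3]C=O`

The ring of reacting atoms at the saddle point has five members, C6, N7, N5, C4 and C3, and they come from the two molecules of this reaction: `Cl[C:6]#[N+:7][N-:5]c1ccccc1.C[C:4]#[C:3]C=O>>C[c:4]1[n:5](-c2ccccc2)[n:7][c:6](Cl)[c:3]1C=O`. The step drawn here, read from left to right, is a 1,3-dipolar cycloaddition of a nitrile imine to an alkyne.

Which atoms does the nitrile imine bring? It brings a chain of three: C6, N7 and N5. C6 is joined to N7 by a triple bond, and N7 to N5 by a single bond. N7 carries a formal positive charge and N5 a formal negative charge.

Which groups sit on that chain? C6 bears a chlorine atom. N5 bears a phenyl group. N7 bears no group at all.

What does the alkyne bring? It brings two carbons, C3 and C4, joined by a triple bond. C4 bears a methyl group. C3 bears an aldehyde group, whose carbon is attached directly to C3, and that places a carbon-oxygen double bond next to the triple bond. Neither alkyne carbon carries a hydrogen.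

Which new bonds close the ring? Two bonds form. C6-C3 joins the carbon bearing chlorine to the carbon bearing the aldehyde group. N5-C4 joins the nitrogen bearing the phenyl group to the carbon bearing the methyl group. The two ends of the three-atom chain are thus tied to the two alkyne carbons.

Does any bond break? None of the bonds between these atoms disappears. C6-N7 and C3-C4, each drawn triple in the reactants, stand as ring bonds in the product, and N7 and N5 stay joined. The formal charges on N7 and N5 are absent from the drawn product.

What does the product look like as drawn? It is a ring of three carbons and two adjacent nitrogens. Around it stand the chlorine atom on C6, the aldehyde group on C3, the methyl group on C4 and the phenyl group on N5, while N7 remains without a group.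

How far have the two forming bonds come at the saddle point of this step, and where does that place it among its like?

A bond's progress is the share made of its change in Wiberg bond order from end to end of the path; the energies, electronic, in the gas phase, at B3LYP-D3(BJ)/def2-SVP, count from the complex of the two partners. 6.4 kcal/mol is the barrier, -106.6 kcal/mol the reaction energy. The saddle point has C6-C3 at 2.36 Å (bond order 0.18) and N5-C4 at 2.46 Å (bond order 0.16).

The 149 steps of its class, computed alike, have a median of 15% for how far the two forming bonds have come at the saddle point, and eight of ten lie between 13% and 17%; here it is 14% on the mean: this step lies at the lower edge of that span, within a point of its end. These steps split at their median reaction energy, -107.9 kcal/mol: the more downhill half has its saddle points at a median of 14%, the other half at 16%: 2 points apart, the more downhill half the less far along, but step by step the tie is weak (a correlation of +0.44 between reaction energy and progress; under +0.50): in this class the two halves do not part clearly; this step is of the less downhill half. From class to class: of the 87 classes computed alike, the third whose median reaction energies are the most downhill (-107.9 kcal/mol to -31.5 kcal/mol) has its classes' saddle points at a median of 27%, the middle third 39%, the third at the uphill end (-9.5 kcal/mol to +39.7 kcal/mol) 51%; this step's class, at -107.9 kcal/mol, is of the first third; for related steps textbooks know this direction, the more downhill the earlier the saddle point, as the Hammond postulate. In this step's class the bonds have come within 2 points of the class's median in eight of ten or more of the steps: so much to allow for on a next step of the class.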